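Two bonds have to be made in `[N-:2]=[N+:7]=[O:4].C[C:1](C)=[CH:5]C1CCCC1>>C[C:1]1(C)[O:4][N:7]=[N:2][C@H:5]1C1CCCC1`: O4-C1 and N2-C5, while O4-N7 and C1-C5 each drop to a single bond.

The step drawn here, read from left to right, is a 1,3-dipolar cycloaddition of nitrous oxide to an alkene.

What does the nitrous oxide bring to the step? It is a chain of three atoms with N7 in the middle. N7 carries the formal positive charge, N2 at one end carries the formal negative charge, and O4 stands at the other end.

What sits at the two alkene carbons? C1 bears two methyl groups. C5 bears one hydrogen and a cyclopentyl ring.

What is new in the product? A five-membered ring of C1, O4, N7, N2 and C5 has closed, and both nitrogens are formally neutral. C1 now bears an oxygen beside its two methyl groups, and C5, drawn as a stereocentre, bears a nitrogen beside its hydrogen and its cyclopentyl ring.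

Geometries from B3LYP-D3(BJ)/def2-SVP; on them electronic energies in the gas phase, barriers from the separated molecules.

21.9 kcal/mol at B3LYP-D3(BJ)/def2-SVP, 25.7 kcal/mol at B3LYP-D3(BJ)/def2-TZVP: this step's barrier moves by +3.8 kcal/mol between the two. The class's own record, 284 steps computed alike: a median move of +3.4 kcal/mol, eight of ten from +3.0 kcal/mol to +4.0 kcal/mol: this step lies inside that span. The barrier at B3LYP-D3(BJ)/def2-TZVP of a next step computed alike is estimated by its barrier at B3LYP-D3(BJ)/def2-SVP with the class's median added, give or take 0.6 kcal/mol: for eight of ten or more of the counted steps the allowance was enough. By themselves this step's two barriers differ by 3.8 kcal/mol; adding the median gives 25.3 kcal/mol and leaves 0.4 kcal/mol: within the allowance. This step is itself among the 284 steps counted.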